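Let us start with what stands on the board. The reactant `O=C[C@H:7]1C[O:9]1` is a ring of three atoms, an epoxide, and one of its carbons, C7, carries a formyl group and the hydrogen H7. The ring oxygen is O9, and the other ring carbon is a plain methylene. In the product `[O-]C=[C+:7]C[OH:9]` that methylene still links C7 and O9, but as an open chain, and O9 now bears the former H7 as a hydroxyl group. C7 is left with two neighbours, the methylene carbon and the old formyl carbon, and it is drawn with a positive formal charge against a negative one on the formyl oxygen.

We read the bond changes off the two drawings. C7-H7 breaks, C7-O9 breaks, and O9-H7 forms. The three reacting atoms C7, H7 and O9 make a ring of three atoms at the saddle point.

A forecaster saw these structures and no number. The forecaster reasoned that C7 gives up two bonds while only one new bond is made, so that the step should cost a great deal of energy. It reasoned that the reverse should run almost without a barrier, so the forward barrier was expected to sit just above the reaction energy. For the same reason the transition state should look like the product. The forecaster thought the ring bond the weakest one present, so it should loosen before the oxygen reaches for the hydrogen. The hydrogen transfer would then finish on an opened ring, and the forecaster pictured two stages over one saddle.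

Now we walk the path, and we need our conventions. On energies: unless something else is named, an energy here is an electronic energy at B3LYP-D3(BJ)/def2-SVP in the gas phase, and a barrier is counted from the minimum at the reactant end of the path. On bonding: the bond orders are of Wiberg's kind, in the IAO basis.

We begin at the reactant end and look at where H7 stands between C7 and O9, and at the length of the ring bond. There, 3% into the stretch of the path in which the bonds change, the electronic energy at B3LYP-D3(BJ)/def2-SVP in the gas phase stands at 38.1 kcal/mol above the minimum at the reactant end of the path; O9-H7 is 1.73 Å long (bond order 0.02), C7-H7 is 1.10 Å long (0.89), C7-O9 is 1.69 Å long (0.86).

What is the height of the top? The path's own summit gives a barrier in electronic energy above the minimum at the reactant end of the path at B3LYP-D3(BJ)/def2-SVP in the gas phase that comes to 71.3 kcal/mol. A single point on the same geometry gives a barrier in electronic energy above the minimum at the reactant end of the path at ωB97M-V/def2-TZVP//B3LYP-D3(BJ)/def2-SVP in the gas phase that comes to 71.8 kcal/mol. On the height, then: the blind forecast of 68.0 kcal/mol for the barrier in electronic energy above the minimum at the reactant end of the path at B3LYP-D3(BJ)/def2-SVP in the gas phase was 3.3 kcal/mol too low.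

Where on the path does that summit sit? The transition state lies at 49% of the stretch of the path in which the bonds change. The blind forecast that the transition state would be late does not hold: judged by how far the bond changes have come, the transition state is central.

Next we ask about each of the three bonds in turn, and where each has its midpoint. For the hydroxyl bond, O9-H7 reaches half of its change at 48% of the stretch of the path in which the bonds change. For the bond from carbon to hydrogen, C7-H7 reaches half of its change at 45% of that stretch, and for the ring bond, C7-O9 reaches half of its change at 50% of that stretch. Turning to the sequence, the blind forecast that C7-O9 would change before O9-H7 along the path stays open: the calculation does not settle it. As for the number of stages, the forecast that the path would run in two stages does not hold: along the path the bonds change in one stage.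

Last we go to the product end and look at the same three distances again, with an eye on what remains between C7 and O9. Here, 96% into the stretch of the path in which the bonds change, the electronic energy at B3LYP-D3(BJ)/def2-SVP in the gas phase stands at 63.3 kcal/mol above the minimum at the reactant end of the path; O9-H7 is 0.99 Å long (bond order 0.80), C7-H7 is 1.96 Å long (0.03), C7-O9 is 1.83 Å long (0.50). At this level, the product end lies further below the summit than the forecast of an almost barrierless reverse step implied.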